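Look at what sits on the reacting atoms in `CC(=O)[N-:1]/[N+:4](C)=[N:5]/C.C[C:7](CC#N)=[CH2:8]>>CC(=O)[N:1]1[N:4](C)[N:5](C)[CH2:8][C@:7]1(C)CC#N`. As drawn, from left to right, this step is a 1,3-dipolar cycloaddition of an azimine to an alkene.

On the left stands the azimine `C/[N:5]=[N+:4](\C)[N-:1]C(C)=O`, an open chain of three nitrogens. N1 carries an acetyl group and the formal negative charge. N4, the middle nitrogen, carries a methyl group and the formal positive charge. N5 carries a methyl group and is drawn double-bonded to N4. Beside it stands the alkene `[CH2:8]=[C:7](C)CC#N`. Its C8 is a bare methylene end, with two hydrogens and no other substituent; its C7 carries a methyl group and a cyanomethyl group and has no hydrogen. On the right stands one molecule, `CC(=O)[N:1]1[N:4](C)[N:5](C)[CH2:8][C@:7]1(C)CC#N`, a saturated five-membered ring of N1, N4, N5, C8 and C7 with no formal charges. Two new bonds close that ring: N5-C8 forms at the methylene end, and N1-C7 forms at the carbon with the two substituents. N5-N4 drops to a single bond, and C8-C7 drops to a single bond. No pair of atoms bonded on the left is unbonded on the right. C7 is drawn with a defined configuration in the product.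

All energies are electronic energies in the gas phase; both levels are run on one set of geometries, from B3LYP-D3(BJ)/def2-SVP; by reaction energy is meant the difference between the separate, relaxed molecules of the two sides. From B3LYP-D3(BJ)/def2-SVP to B3LYP-D3(BJ)/def2-TZVP this step's reaction energy goes from -45.3 kcal/mol to -34.8 kcal/mol: a shift of +10.5 kcal/mol. Over 232 counted steps of this class, the median shift is +10.0 kcal/mol and eight of ten fall between +8.5 kcal/mol and +11.5 kcal/mol; this step is among those counted and lies inside that span. For a further step in this class, the estimate of the reaction energy at B3LYP-D3(BJ)/def2-TZVP is the value at B3LYP-D3(BJ)/def2-SVP plus 10.0 kcal/mol, give or take 1.5 kcal/mol, that span's farthest reach from its median; what the margin covers is the shift's spread among the counted steps, not the error of either level. Applied to this step, the rule turns -45.3 kcal/mol into -35.3 kcal/mol (plus 10.0 kcal/mol); the calculation at B3LYP-D3(BJ)/def2-TZVP has -34.8 kcal/mol, a gap of 0.5 kcal/mol, inside the margin. B3LYP-D3(BJ)/def2-TZVP puts this step's reaction energy too high: on the same geometries ωB97M-V/def2-TZVP gives -46.6 kcal/mol.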